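Which groups sit at the reacting atoms of this step, and which bonds does it make?

Good question; let us take it slowly and begin with the drawing, `[CH2:8]=[NH+:6][CH2-:9].c1ccc([C:4]#[CH:5])nc1>>c1ccc([C:4]2=[CH:5][CH2:8][NH:6][CH2:9]2)nc1`, reading the groups at the reacting atoms. As drawn, from left to right, this step is a 1,3-dipolar cycloaddition of an azomethine ylide to an alkyne. The ylide, `[CH2:8]=[NH+:6][CH2-:9]`, is a chain of three heavy atoms: C8, N6 and C9. C8 and C9 are methylene ends, each with two hydrogens, and N6 between them carries one hydrogen. N6 bears the formal positive charge, C9 bears the formal negative charge, and C8-N6 is drawn as a double bond. The alkyne, `[CH:5]#[C:4]c1ccccn1`, has a pyridine ring on C4, joined through the ring carbon next to the ring nitrogen, and a single hydrogen on C5. On the product side stands one molecule, `[CH:5]1=[C:4](c2ccccn2)[CH2:9][NH:6][CH2:8]1`, with a five-membered ring of C4, C5, C8, N6 and C9 and no formal charge. Two bonds are new: C8-C5, to the carbon with the hydrogen, and C9-C4, to the carbon with the pyridine ring. No pair of bonded atoms on the left is parted on the right. C8-N6 drops to a single bond, and C5-C4, drawn triple in the alkyne, is drawn double in the ring.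

All energies are electronic energies in the gas phase; by reaction energy is meant the difference between the separate, relaxed molecules of the two sides; both levels are run on one set of geometries, from B3LYP-D3(BJ)/def2-SVP. The reaction energy of this step is -86.9 kcal/mol at M06-2X/def2-TZVP, -90.8 kcal/mol at ωB97M-V/def2-TZVP: a shift of -3.9 kcal/mol. Over 482 counted steps of this class, the median shift is -5.5 kcal/mol, with eight of ten between -6.7 kcal/mol and -4.3 kcal/mol; this step, one of those counted, lies over that span. With a further step of this class in hand, take 5.5 kcal/mol off its reaction energy at M06-2X/def2-TZVP to estimate the one at ωB97M-V/def2-TZVP, with a margin of 1.2 kcal/mol (how far that span reaches from its median); such a margin covers the move from one level to the other and says nothing of the error left at the second. Applied to this step, the rule turns -86.9 kcal/mol into -92.4 kcal/mol (less 5.5 kcal/mol); at ωB97M-V/def2-TZVP the calculation gives -90.8 kcal/mol; the difference, 1.6 kcal/mol, is outside the margin.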